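`O=C(Nc1ncc(Cl)s1)[N:5]1[CH2:3][CH2:4][N:2]([c:8]2cc(Cl)c(Cl)c[cH:6]2)[CH2:1][CH2:7]1`

I start with the groups. A urea carbonyl sits on N5, and its far nitrogen carries a chlorothiazole ring. An aryl group sits on N2 through C8, a benzene ring with chlorines on its far edge and C6 as a ring carbon beside C8. Now I draw it all. `O=C(Nc1ncc(Cl)s1)[N:5]1[CH2:3][CH2:4][N:2]([c:8]2cc(Cl)c(Cl)c[cH:6]2)[CH2:1][CH2:7]1` Between those groups lies the saturated ring C7-C1-N2-C4-C3-N5. Its carbons are all methylene groups, in the pairs C1-C7 and C3-C4. N2 and N5 face each other across the ring, and each holds its own group outward. What happens here is a piperazine ring leaving its chair.

The drawing leaves me with questions. How does C8 stand on N2 at the outset? Which form does the ring reach? How deep does the pucker go along the way? Does N5 stay pyramidal, with the urea carbonyl attached, or does it go flat? How far does the aryl group lean about N2-C8 at the top? What does the step cost, and what does it cost as a free energy?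

I take them in turn. C8 on N2 is equatorial in the starting chair. From the chair the ring goes over to a boat-like form. The total pucker of the ring goes from 0.56 Å in the chair to 0.59 Å at the saddle point and to 0.70 Å in the boat-like form. The angle sum at N5 is about 355° in the chair, 360° at the saddle point and about 360° in the boat-like form. The tilt about N2-C8, counted from flat, is about 5° at the saddle point. The opposite chair lies beyond this step and was left out.

Now the energies. The medium is the gas phase, the energy electronic, the zero the starting minimum; a free energy is named as such. OrbMol v2, a neural network potential taught on ωB97M-V/def2-TZVPD results, gave the structures and energies; only one starting conformer was followed. The climb from the chair costs a 6.3 kcal/mol barrier in electronic energy. Counted from the start, the final form is 1.5 kcal/mol higher in electronic energy. From the boat-like form I read a return barrier of 4.8 kcal/mol in electronic energy. In free energy the end lies at 1.2 kcal/mol against the start. I finish by writing down 6.7 kcal/mol as a free energy of activation (298 K, low modes after Grimme).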